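Notes on one swapped group. The two reactants, labelled: `CC(C)[C@@H:7]([CH:9]=[CH2:2])[N+:6](C)(C)[O-:8]` and `CCC(=O)[C@H:7]([CH:9]=[CH2:2])[N+:6](C)(C)[O-:8]`. The skeleton is the same in both. C7 carries a hydrogen, the nitrogen N6, the vinyl carbon C9 with its double bond to the methylene end C2, and the group that varies. N6 bears two methyl groups and O8, and it is drawn with a positive formal charge, O8 with a negative one. The varied group is isopropyl in one member and propanoyl in the other, and in the propanoyl member it is a carbonyl carbon that is bonded to C7.

The step as drawn for the isopropyl member: `CC(C)[C@@H:7]([CH:9]=[CH2:2])[N+:6](C)(C)[O-:8]>>CC(C)/[CH:7]=[CH:9]\[CH2:2][O:8][N:6](C)C`. The propanoyl member is drawn the same way: `CCC(=O)[C@H:7]([CH:9]=[CH2:2])[N+:6](C)(C)[O-:8]>>CCC(=O)/[CH:7]=[CH:9]\[CH2:2][O:8][N:6](C)C`. O8 stays on N6 and reaches across to C2. C2-O8 forms and C7-N6 breaks. C2-C9 drops to a single bond, and C9-C7 rises to a double bond. The formal charges are gone in the product. The change therefore stands directly on a reacting atom: C7 loses its bond to nitrogen and ends up in the new double bond.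

Open questions for later me. What does the swap do to the barrier? How long are the two reacting bonds at each saddle point? Which of them has come further in each member? What charge sits on the reacting atoms? Where does the step end?

Energies now: here the level is ωB97M-V/def2-TZVP//B3LYP-D3(BJ)/def2-SVP in the gas phase, energies are told in electronic energy and a barrier is measured from the reactant at its lowest located minimum, save where something else is named. For the barrier itself, from the isopropyl member to the propanoyl member the barrier in electronic energy above the reactant at its lowest located minimum at ωB97M-V/def2-TZVP//B3LYP-D3(BJ)/def2-SVP in the gas phase goes down by 6.8 kcal/mol, from 25.3 kcal/mol to 18.5 kcal/mol.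

On to the saddle points, where by bond order is meant the Wiberg bond order in the IAO basis, by charge the IAO charge, at B3LYP-D3(BJ)/def2-SVP. The propanoyl transition state has the s-cis shape: the carbonyl oxygen lies on the same side of its bond to C7 as the forming double bond C9-C7. The swap sits on C7. The bond to ask about next is C7-N6. Here C7-N6 at the transition state of the isopropyl member, 2.19 Å, is longer than that bond at the transition state of the propanoyl member, 1.90 Å. Then the other reacting bond, at the methylene end: C2-O8 at the transition state of the propanoyl member, 2.70 Å, is longer than that bond at the transition state of the isopropyl member, 2.35 Å.

Which bond has come further within each member? At the transition state of the isopropyl member, C7-N6 is further along than C2-O8, and C7-N6 is further along than C2-O8 at the transition state of the propanoyl member. As for position on the path, the transition state is early in both members.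

Charges, member against member, starting at the carbon with the swap: the charge on C7 at the transition state of the propanoyl member, -0.15 e, is more negative than that at the transition state of the isopropyl member, -0.10 e. At the nitrogen, the charge on N6 at the transition state of the isopropyl member, 0.18 e, is more negative than that at the transition state of the propanoyl member, 0.26 e. At the oxygen, the charge on O8 at the transition state of the propanoyl member, -0.52 e, is more negative than that at the transition state of the isopropyl member, -0.49 e. At the methylene end, the charge on C2 at the transition state of the isopropyl member, -0.21 e, and that at the transition state of the propanoyl member, -0.23 e, are about the same.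

Where the step ends: the reaction energy in electronic energy between the reactant and the product, each at its lowest located minimum at ωB97M-V/def2-TZVP//B3LYP-D3(BJ)/def2-SVP in the gas phase for the isopropyl member, -14.2 kcal/mol, and that for the propanoyl member, -13.5 kcal/mol, are about the same.

One more pair of barriers, from the geometry calculation: the barrier in electronic energy above the reactant at its lowest located minimum at B3LYP-D3(BJ)/def2-SVP in the gas phase for the propanoyl member, 10.8 kcal/mol, is lower than that for the isopropyl member, 15.0 kcal/mol.

Does the barrier go along with the C7-N6 distance at the transition state here?

In this pair the lower barrier in electronic energy above the reactant at its lowest located minimum at ωB97M-V/def2-TZVP//B3LYP-D3(BJ)/def2-SVP in the gas phase goes with the shorter C7-N6 distance at the transition state.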